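On seeing `[H]/N=[C:9](/[O:5][C:2]#N)[O:6]C`, the forecaster thought of a four-centre fragmentation. The drawn structures fix the bookkeeping. C9 carries an imine nitrogen, the methoxy oxygen O6 and the oxygen O5, which is bonded to the cyano carbon C2. In the products `C[O:6][C:2]#N` and `N=[C:9]=[O:5]` the cyano group stands on O6, while O5 has stayed on C9. The bond O6-C2 forms, O5-C2 breaks and C9-O6 breaks, and the reacting atoms C9, O5, C2 and O6 make up a ring of four atoms at the transition state.

The forecaster reasoned that an in-plane lone pair of O6 would attack C2, and that the pi electrons of the cyano group and of the developing carbon-oxygen double bond at C9 would take up the electrons of the breaking bonds. The forecaster argued that the barrier should therefore lie below that of a true thermal exchange of two sigma bonds. It reasoned that the four-membered geometry and the stretching of two bonds to heteroatoms at once would still cost energy. For the lengths, the forecaster pictured C9 as already moving toward the cumulene, so that C9-O6 should be the bond that the electron flow loosens most readily and should be stretched further. The bond O5-C2 was expected to be stretched less, since the forecaster thought of C2 as turning toward its new oxygen while under attack. In position along the path, the transition state was expected to be central.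

The geometry comes before the energy. The optimised reactant has O5-C2 at 1.30 Å at the reactant end of the path and C9-O6 at 1.33 Å. At the saddle point the bond between the cyano carbon and its old oxygen appears as O5-C2 at 1.62 Å at the transition state. On this distance, the forecast of 1.65 Å for O5-C2 came out 0.03 Å too long, which counts as a hit. The bond from the central carbon to the methoxy oxygen is found as C9-O6 at 1.63 Å. The forecast of 1.85 Å for C9-O6 came out 0.22 Å too long. The new bond stands as O6-C2 at 1.51 Å, to be set beside O6-C2 at 1.29 Å at the product end of the path.

How far each bond has come is a matter of bond orders, and by bond order is meant the Wiberg bond order in the IAO basis, by charge the IAO charge, at B3LYP-D3(BJ)/def2-SVP. In these terms O6-C2 has made 59% of its change in bond order at the transition state, O5-C2 has made 49% of its change in bond order and C9-O6 has made 47% of its change in bond order. Over the whole ring, the three forming and breaking bonds have made 52% of their change in bond order on average, and the calculation assigns a synchronicity of 0.93 at the transition state. As to the place of the saddle point on the path, the blind forecast that the transition state would be central holds: the transition state is central.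

What remains is the height of the climb. The convention for it: barriers are counted from the minimum at the reactant end of the path; unless something else is named they are given in electronic energy, in the gas phase, at M06-2X/def2-TZVP//B3LYP-D3(BJ)/def2-SVP. The fragmentation has a reaction energy of -7.6 kcal/mol in electronic energy between the minima at the two ends of the path at M06-2X/def2-TZVP//B3LYP-D3(BJ)/def2-SVP in the gas phase. The four-membered saddle point requires a barrier of 60.8 kcal/mol in electronic energy above the minimum at the reactant end of the path at M06-2X/def2-TZVP//B3LYP-D3(BJ)/def2-SVP in the gas phase. Against this number, the blind forecast of 27.0 kcal/mol for the barrier in electronic energy above the minimum at the reactant end of the path at M06-2X/def2-TZVP//B3LYP-D3(BJ)/def2-SVP in the gas phase came out 33.8 kcal/mol too low.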